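The 3-cyanophenyl member is `N#Cc1cccc(/[CH:9]=[CH:2]/[O:6][CH2:3][C:7]#[CH:1])c1>>N#Cc1cccc([C@@H:9]([CH:1]=[C:7]=[CH2:3])[CH:2]=[O:6])c1`, and the ethoxycarbonyl member is `CCOC(=O)/[CH:9]=[CH:2]/[O:6][CH2:3][C:7]#[CH:1]>>CCOC(=O)[C@H:9]([CH:1]=[C:7]=[CH2:3])[CH:2]=[O:6]`.

One class holds both reactions shown: taken from left to right as drawn, either one is a propargyl Claisen-type [3,3]-sigmatropic rearrangement to an allene.

The single change between the two structures is the group on C9: a 3-cyanophenyl ring in the 3-cyanophenyl member, an ethoxycarbonyl group in the ethoxycarbonyl member. On the left-hand side of each reaction stands an open-chain ether. C9 is double-bonded to C2, C2 carries O6, O6 is bonded to the methylene carbon C3, and C3 is joined to C7, which is triple-bonded to the end carbon C1. On the right-hand side stands an aldehyde that also carries an allene: C2 and O6 make up the aldehyde group, and the chain C1, C7, C3 makes up the allene, attached to C9 through C1. For both members the same bonds change. C9-C1 forms and O6-C3 breaks. C2-O6 rises to a double bond, and so does C3-C7. C9-C2 drops to a single bond. C7-C1, triple on the left-hand side, is double on the right-hand side. That places the changed group, on both sides, directly on an atom whose bonds change; inside the group itself, no bond changes.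

A difference of 1.0 kcal/mol or less is too close to call; above that, the lower reaction energy is the more negative or less positive one; the four numbers rest on the structures optimised at B3LYP-D3(BJ)/def2-SVP; for both members the reaction energy is taken between the reactant and the product, each at its lowest located minimum, right-hand side less left-hand side; the reaction energies compared are electronic ones, for the gas phase.

At B3LYP-D3(BJ)/def2-SVP the reaction energy of the 3-cyanophenyl member is -19.5 kcal/mol and that of the ethoxycarbonyl member -15.9 kcal/mol; the two differ by 3.6 kcal/mol, with the 3-cyanophenyl member the lower.

For the reaction energy at B3LYP-D3(BJ)/def2-TZVP the calculation returns -19.2 kcal/mol for the 3-cyanophenyl member and -16.2 kcal/mol for the ethoxycarbonyl member; the difference comes to 3.0 kcal/mol, and the lower value belongs to the 3-cyanophenyl member.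

The difference, the ethoxycarbonyl member's reaction energy less the 3-cyanophenyl member's, is what a formal exchange would cost or give: the ethoxycarbonyl member's reaction forwards together with the 3-cyanophenyl member's backwards.

The 3-cyanophenyl member's reaction energy shifts by +0.3 kcal/mol between B3LYP-D3(BJ)/def2-SVP and B3LYP-D3(BJ)/def2-TZVP; the ethoxycarbonyl member's shifts by -0.3 kcal/mol; the difference between the two changes by 0.6 kcal/mol, from +3.6 kcal/mol to +3.0 kcal/mol.

Within the class (79 counted pairs from 54 reactions), a reaction energy shifts by 0.3 kcal/mol in the median, a difference by 0.4 kcal/mol (sizes only); eight in ten differences change by 0.9 kcal/mol at most; ranking is possible at B3LYP-D3(BJ)/def2-SVP for 69 pairs: at B3LYP-D3(BJ)/def2-TZVP the ranking comes out the same in 65, opposite in none, too close to call in 4; that count includes this pair.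

Looking ahead to the next pair of this class, carry the difference at B3LYP-D3(BJ)/def2-SVP over unchanged; eight times out of ten the difference at B3LYP-D3(BJ)/def2-TZVP lies within 0.9 kcal/mol of that; in 65 of the 69 ranked pairs the lower member stays the same; in this class one reaction energy alone shifts no more than a difference changes: 0.3 kcal/mol against 0.4 kcal/mol in the median; what is measured is the change of level, not the error of either level.

This pair: a change of 0.6 kcal/mol in the difference, within the 0.9 kcal/mol that covers eight pairs in ten; and the 3-cyanophenyl member keeps the lower reaction energy from B3LYP-D3(BJ)/def2-SVP to B3LYP-D3(BJ)/def2-TZVP.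

How often such an estimate holds was counted on some computed cases of the class; for further cases it may hold less often.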